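`c1ccc([N+:5](=[CH2:8])[O-:4])cc1.CC(=O)[C:7]#[CH:1]`

I start with the bonds. C8-C1 has to form and O4-C7 has to form in `c1ccc([N+:5](=[CH2:8])[O-:4])cc1.CC(=O)[C:7]#[CH:1]>>CC(=O)[C:7]1=[CH:1][CH2:8][N:5](c2ccccc2)[O:4]1`.

The step drawn here, read from left to right, is a 1,3-dipolar cycloaddition of a nitrone to an alkyne.

I read the nitrone `[CH2:8]=[N+:5]([O-:4])c1ccccc1` atom by atom. C8 is a methylene carbon joined to N5 by a double bond. N5 carries the phenyl ring and O4. N5 has a formal plus charge and O4 a formal minus charge. So C8 and O4 are the two ends that react. The alkyne `[CH:1]#[C:7]C(C)=O` has C1 and C7 joined by a triple bond. C1 carries one hydrogen and C7 carries the acetyl group. C8 goes to C1 and O4 goes to C7.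

The product `CC(=O)[C:7]1=[CH:1][CH2:8][N:5](c2ccccc2)[O:4]1` has a five-membered ring. The ring runs C7, C1, C8, N5, O4 and back to C7. C1-C7 is triple in the alkyne and double in the ring. C8-N5 drops to a single bond. The drawing has no bond that goes away entirely. I have two new bonds to follow along the path.

Now I fix my terms. What follows is electronic energy at B3LYP-D3(BJ)/def2-SVP in the gas phase, with each barrier counted from the complex of the two partners, wherever nothing else is named. By bond order is meant the Wiberg bond order in the IAO basis.

My eye goes to C8 and C1, then to O4 and C7. The point at 25% of the stretch of the path in which the bonds change has an electronic energy at B3LYP-D3(BJ)/def2-SVP in the gas phase of 8.0 kcal/mol above the complex of the two partners, with 2.17 Å for C8-C1 (bond order 0.32), 2.38 Å for O4-C7 (0.16).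

Where does the transition state lie? 30% of the stretch of the path in which the bonds change lies before the transition state. For the top of the climb, I take a barrier of 8.2 kcal/mol in electronic energy above the complex of the two partners at B3LYP-D3(BJ)/def2-SVP in the gas phase from the calculation. Beside it stands a barrier of 12.3 kcal/mol in electronic energy above the complex of the two partners at ωB97M-V/def2-TZVP//B3LYP-D3(BJ)/def2-SVP in the gas phase.

How far have the bond changes come there? Judged by how far the bond changes have come at the transition state, 28% on average (under 40% early, over 60% late), the transition state is early; the per cent of the stretch says where it lies on the way, which is another measure.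

Which of the two new bonds has come further at the transition state? C8-C1 is further along than O4-C7 at the transition state.

Do C8-C1 and O4-C7 change together or one after the other? Along the path C8-C1 changes before O4-C7. C8-C1 has made half of its change by 37% of the stretch of the path in which the bonds change, and O4-C7 has made half of its change by 66% of that stretch. The path has a single stage.

I check O4 and C7 once more, and C8 and C1 with them. The point at 97% of the stretch of the path in which the bonds change has an electronic energy at B3LYP-D3(BJ)/def2-SVP in the gas phase of 32.9 kcal/mol below the complex of the two partners, with 1.54 Å for C8-C1 (bond order 0.98), 1.45 Å for O4-C7 (0.95).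

From the point at 97% of that stretch the energy has 15.2 kcal/mol yet to fall to the minimum at the product end of the path. The whole step comes with a -48.1 kcal/mol reaction energy in electronic energy between the minima at the two ends of the path at B3LYP-D3(BJ)/def2-SVP in the gas phase.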